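`CO[B:4](OC)[C@H:8]1[CH:9]=[CH:3][CH:6]=[C:1]1Cl`

The ring in the drawing has five carbon atoms and two double bonds. B4 carries two methoxy groups and is bonded to C8, the one saturated ring carbon, which also bears a hydrogen. C1 stands next to C8 in the ring and bears the chlorine. One double bond joins C1 to C6, and the other joins C9 and C3. The step as drawn is `CO[B:4](OC)[C@H:8]1[CH:9]=[CH:3][CH:6]=[C:1]1Cl>>CO[B:4](OC)[C@@:1]1(Cl)[CH:8]=[CH:9][CH:3]=[CH:6]1`.

Two bonds to boron are at stake: B4-C1 forms and B4-C8 breaks. In the drawn structures, C8-C9 rises to a double bond, C6-C3 rises to a double bond, C1-C6 drops to a single bond and C3-C9 drops to a single bond. C1 ends with both the chlorine and the boron on it, and C8 keeps its hydrogen. The step drawn here, read from left to right, is a [1,5]-sigmatropic shift of a boryl group around a cyclopentadiene ring.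

The forecaster reasoned that the empty orbital on boron could overlap with the ring at a bridging transition state. The forecaster expected the two methoxy groups on boron to blunt that help, so the barrier should go up. The forecaster reasoned that boron would have to lengthen its bond to C8 before it could approach C1, so B4-C8 should change ahead of B4-C1. A bridged transition state was expected, central on the way between the two ends. The forecaster pictured a single passage over one saddle, with no intermediate.

For the numbers that follow, here the level is B3LYP-D3(BJ)/def2-SVP in the gas phase, energies are told in electronic energy and a barrier is measured from the minimum at the reactant end of the path, save where something else is named. Bond orders are Wiberg bond orders in the IAO basis and charges are IAO charges. Take B4 with C1 and C8: the point at 24% of the stretch of the path in which the bonds change has an electronic energy at B3LYP-D3(BJ)/def2-SVP in the gas phase of 11.5 kcal/mol above the minimum at the reactant end of the path, with 2.15 Å for B4-C1 (bond order 0.14), 1.65 Å for B4-C8 (0.78).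

Where does the transition state lie? The transition state comes at 47% of the stretch of the path in which the bonds change. The blind forecast that the transition state would be central holds: at the transition state the two forming and breaking bonds stand, on average, at 50% of their change in bond order; under 40% counts as early and over 60% as late, so it is central; the per cent of the stretch measures something else, the place on the way.

How high is the pass between C8 and C1? The calculation gives a barrier that comes to 20.4 kcal/mol above the minimum at the reactant end of the path, in electronic energy at ωB97M-V/def2-TZVP//B3LYP-D3(BJ)/def2-SVP in the gas phase. Beside it stands a barrier that comes to 20.3 kcal/mol above the minimum at the reactant end of the path, in electronic energy at B3LYP-D3(BJ)/def2-SVP in the gas phase. The blind forecast of 18.0 kcal/mol for the barrier in electronic energy above the minimum at the reactant end of the path at B3LYP-D3(BJ)/def2-SVP in the gas phase proved 2.3 kcal/mol too low.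

Do the two bonds at boron change one after the other? At the transition state, B4-C1 and B4-C8 are about equally far along. B4-C1 has made half of its change by 46% of the stretch of the path in which the bonds change, and B4-C8 has made half of its change by 48% of that stretch. On the sequence, the blind forecast that B4-C8 would change before B4-C1 along the path stays open: the calculation does not settle it.

How many stages does the path have? The forecast that the path would run in one stage holds: the path runs in one stage.

Look again at B4, C1 and C8: the point at 50% of the stretch of the path in which the bonds change has an electronic energy at B3LYP-D3(BJ)/def2-SVP in the gas phase of 20.2 kcal/mol above the minimum at the reactant end of the path, with 1.80 Å for B4-C1 (bond order 0.53), 1.88 Å for B4-C8 (0.41). The point at 50% of that stretch is not the path's end: its energy stands 15.7 kcal/mol above the minimum at the product end of the path. The calculation puts the whole step at a reaction energy of 4.5 kcal/mol between the minima at the two ends of the path, in electronic energy at B3LYP-D3(BJ)/def2-SVP in the gas phase.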